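`Cl[C:7](=[CH2:9])[CH:8]=[O:4].C1CO[CH:5]=[CH:1]C1>>Cl[C:7]1=[CH:8][O:4][C@@H:1]2CCCO[C@@H:5]2[CH2:9]1`

`F[C:7](=[CH2:9])[CH:8]=[O:4].C1CO[CH:5]=[CH:1]C1>>F[C:7]1=[CH:8][O:4][C@H:1]2CCCO[C@H:5]2[CH2:9]1`

Taken from left to right as drawn, the one reaction is a hetero-Diels-Alder reaction of a heterodiene with an alkene and so is the other.

The chloro member carries a chlorine atom on C7 where the fluoro member carries a fluorine atom, and that is the single change between the two reactions. The left-hand side of each holds two molecules. One is a chain of four atoms, C9, C7, C8 and O4, with the double bonds C9-C7 and C8-O4 joined through the single bond C7-C8. The other is a six-membered ring with one oxygen atom, and the C5 end of its double bond C5-C1 is bonded to that oxygen. The right-hand side of each holds one molecule with two six-membered rings that share C5-C1. Two bonds form: C9-C5 and O4-C1, and they close the ring of C9, C7, C8, O4, C1 and C5. C9-C7, C8-O4 and C5-C1 each drop to a single bond, and C7-C8 rises to a double bond. The carbon that bears the changed atom, C7, is thus an end of two bonds whose order changes, on the left-hand side and on the right-hand side alike. It is an end of neither new bond, and it stands next to C9, which holds one of them.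

For both members the reaction energy is taken between the separate, relaxed molecules of the two sides, right-hand side less left-hand side; structures are not part of the comparison: reactants and products are those of B3LYP-D3(BJ)/def2-SVP, and so are the harmonic frequencies; the level B3LYP-D3(BJ)/def2-SVP and the gas phase are common to the four reaction energies; a difference of 1.0 kcal/mol or less is too close to call; above that, the lower reaction energy is the more negative or less positive one; free energy is meant at 298.15 K, with each molecule as an ideal gas at 1 atm; two molecules end as one in both reactions: translation and rotation are given up for vibration, a loss of entropy that the free energy counts and the electronic energy does not.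

The chloro member has a reaction energy of -31.3 kcal/mol in electronic energy, the fluoro member one of -23.9 kcal/mol; the two differ by 7.4 kcal/mol, with the chloro member the lower.

In free energy, -12.0 kcal/mol is computed as the reaction energy of the chloro member, -5.1 kcal/mol as that of the fluoro member; the two differ by 6.9 kcal/mol, with the chloro member the lower.

The difference, the fluoro member's reaction energy less the chloro member's, is what a formal exchange would cost or give: the fluoro member's reaction forwards together with the chloro member's backwards.

From electronic energy to free energy, +19.3 kcal/mol is the shift of the chloro member's reaction energy and +18.8 kcal/mol that of the fluoro member's; the difference was +7.4 kcal/mol and becomes +6.9 kcal/mol: a change of 0.5 kcal/mol.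

Within the class (112 counted pairs from 141 reactions), 0.2 kcal/mol is the median size of a difference's change, 19.0 kcal/mol that of a reaction energy's shift; in eight pairs out of ten the change is 0.4 kcal/mol or less; 76 pairs can be ranked in electronic energy, and in free energy the ranking is unchanged in 69, reversed in none and lost, as too close, in 7; this pair is part of that count.

If a further pair from the class is to be judged, the difference in electronic energy is kept as the estimate in free energy, with 0.4 kcal/mol either way covering eight cases out of ten; the lower member stays the lower in 69 of 76 pairs that can be ranked; the 0.2 kcal/mol of a difference compares with 19.0 kcal/mol for a reaction energy on its own: at least double; the accuracy of the harmonic treatment is not what these counts test.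

In this pair the difference changes by 0.5 kcal/mol, outside the rule's 0.4 kcal/mol; and the chloro member keeps the lower reaction energy from electronic energy to free energy.

How often such an estimate holds was counted on some computed cases of the class; for further cases it may hold less often.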